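Which bonds have to be made and which broken, atom by atom, in `Fc1ccccc1[C:1]([CH:5]=[C:2]=[O:10])=[O:7].C[C:3](C(F)(F)F)=[O:4]>>C[C@@:3]1(C(F)(F)F)[O:7][C:1](c2ccccc2F)=[CH:5][C:2](=[O:10])[O:4]1`?

As drawn, from left to right, this step is a [4+2] cycloaddition of an alpha-oxoketene with a carbonyl compound to a 1,3-dioxin-4-one.

Two bonds form, O7-C3 and C2-O4, and each joins a carbon to an oxygen. No bond is drawn as breaking outright. Three bonds change from double to single instead: O7-C1 drops to a single bond, C5-C2 drops to a single bond, and C3-O4 drops to a single bond. C1-C5 rises to a double bond. C2 carries O10 through a double bond on both sides of the arrow.

What does each molecule bring to these changes? The alpha-oxoketene `[O:10]=[C:2]=[CH:5][C:1](=[O:7])c1ccccc1F` brings the chain O7, C1, C5, C2. In it, O7 is doubly bonded to C1, C1 is singly bonded to C5, and C5 is doubly bonded to C2, which in turn is doubly bonded to O10. The carbonyl compound `C[C:3](=[O:4])C(F)(F)F` brings C3 and O4, joined by a double bond.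

Which groups sit on the reacting atoms? C1 bears a phenyl ring with a fluorine on the ring carbon next to the point of attachment. C5 bears one hydrogen and stands between C1 and C2. C2 has no neighbour beyond C5 and O10. C3 bears a methyl group and a trifluoromethyl group. O7 and O4 each carry nothing beyond their one carbon neighbour in the reactants.

What stands on the other side of the arrow? The product `C[C@:3]1(C(F)(F)F)[O:4][C:2](=[O:10])[CH:5]=[C:1](c2ccccc2F)[O:7]1` holds a ring of six atoms, running C3, O7, C1, C5, C2, O4 and back to C3. C3 now has four different neighbours: the methyl group, the trifluoromethyl group, O7 and O4. It is drawn with one defined configuration. C1 keeps the fluorinated phenyl ring and C5 keeps its hydrogen, and these two ring atoms now share the double bond. O10 stands outside the ring as the carbonyl oxygen on C2, which is also bonded to O4.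

How far a bond has come means the share that it has made of its change in Wiberg bond order between the path's two ends; energies are electronic, at B3LYP-D3(BJ)/def2-SVP, in the gas phase, counted from the complex of the two partners. The barrier comes to 5.9 kcal/mol, the reaction energy to -23.3 kcal/mol. At the saddle point O7-C3 measures 2.03 Å (bond order 0.25) and C2-O4 measures 2.04 Å (bond order 0.23).

There the two forming bonds have come 24% of their way on the mean; in its class, 91 steps computed alike, the median is 24% and eight of ten lie between 21% and 31%: this step lies inside that span. Cut in two at their median reaction energy, -23.1 kcal/mol, these steps part so: the more downhill half has its saddle points at a median of 23%, the other half at 27%: in this class the bonds have come less far at the saddle points of the more downhill steps; this step is of the more downhill half. The 116 classes computed alike, cut in three by their median reaction energies: in the most downhill third (-107.7 kcal/mol to -31.9 kcal/mol) the classes' saddle points lie at a median of 27%, in the middle third at 40%, in the third at the uphill end (-6.0 kcal/mol to +37.8 kcal/mol) at 51%; this step's class, at -23.1 kcal/mol, is of the middle third; for related steps textbooks know this direction, the more downhill the earlier the saddle point, as the Hammond postulate. Eight of ten or more of the steps of this step's class keep within 7 points of its median; allow for as much on a next step of the class; less far the more downhill that next step is.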